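How do these two molecules join up, and how high is the barrier on the way?

Let us begin at the reactant end of the path, with the two partners as drawn and every bond still in place: `C[C:6]1=[N+:2]([O-:8])CCC1.C[C:7]#[C:5]c1ccoc1>>C[C@:6]12CCC[N:2]1[O:8][C:7](C)=[C:5]2c1ccoc1`. The step drawn here, read from left to right, is a 1,3-dipolar cycloaddition of a nitrone to an alkyne.

Read the left partner atom by atom. It is a five-membered ring made of N2, C6 and three methylene carbons. C6 carries a methyl group and is drawn with a double bond to N2. N2 bears the positive charge, and O8, bonded to N2, bears the negative charge. The reacting part of the right partner is an open chain. C7 carries a methyl group, C5 carries a furan ring, and C5-C7 is drawn as a triple bond.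

Now compare the two sides of the drawing. Two bonds must form, C6-C5 and O8-C7. C6-N2 drops to a single bond, and C5-C7 is drawn as a double bond on the right-hand side. N2 and O8 stay bonded to each other. The product is drawn with two five-membered rings that share C6-N2. Three members of the new ring come from the left partner, C6, N2 and O8, and two come from the right partner, C7 and C5. C7 keeps its methyl group and C5 keeps its furan ring.

That is what the structures tell us, and the rest needs the calculation. For what comes next, unless something else is named, an energy here is an electronic energy at B3LYP-D3(BJ)/def2-SVP in the gas phase and a barrier is counted from the complex of the two partners. Also, charges are IAO charges and bond orders are Wiberg bond orders in the IAO basis.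

Where does the transition state lie? The transition state is reached at 41% of the stretch of the path in which the bonds change. Look at the atoms of the two new bonds, C6-C5 and O8-C7, at that place: at 41% of the stretch of the path in which the bonds change, the electronic energy at B3LYP-D3(BJ)/def2-SVP in the gas phase is 20.2 kcal/mol above the complex of the two partners, with C6-C5 at 2.26 Å (bond order 0.30), O8-C7 at 1.99 Å (0.37).

How high is the barrier? The climb comes out as a barrier of 20.2 kcal/mol at B3LYP-D3(BJ)/def2-SVP in the gas phase, in electronic energy, above the complex of the two partners. Beside it stands a barrier of 22.1 kcal/mol at ωB97M-V/def2-TZVP//B3LYP-D3(BJ)/def2-SVP in the gas phase, in electronic energy, above the complex of the two partners.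

Is this transition state early or late? Early or late is judged here by the bond orders: on average the two forming bonds have come 33% of their way at the transition state (early under 40%, late over 60%), which makes it early; the place on the way, in per cent of the stretch, is a second measure. The path has a single stage.

Turn now to the other side of the barrier and look again at C6-C5 and O8-C7: at 97% of the stretch of the path in which the bonds change, the electronic energy at B3LYP-D3(BJ)/def2-SVP in the gas phase is 21.2 kcal/mol below the complex of the two partners, with C6-C5 at 1.58 Å (bond order 0.92), O8-C7 at 1.39 Å (1.02). The path goes on beyond the point at 97% of that stretch: the energy there is still 13.0 kcal/mol above the minimum at the product end of the path. The step as a whole has a reaction energy of -34.2 kcal/mol at B3LYP-D3(BJ)/def2-SVP in the gas phase, in electronic energy, between the minima at the two ends of the path.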